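Look at `[H]/[N:4]=[C:5](\C)[CH:1](N)[O:3]O>>C[C:5]1([O:3]O)[NH:4][CH:1]1N`: you have to make C1-N4 and C5-O3, and you have to break C1-O3. The steps of one class all share one pattern of changing bonds between the same elements; in this step a carbon-nitrogen bond forms, a carbon-oxygen bond forms, a carbon-oxygen bond breaks and a carbon-nitrogen double bond becomes a single bond; the members are steps that start from one molecule, taken from a public data set and computed anew. The sorting looks at the changing bonds and at which of them share an atom, at nothing beyond in the molecule; the members hold up to 9 non-hydrogen atoms. What do you hold at the start? The reactant `[H]/[N:4]=[C:5](\C)[CH:1](N)[O:3]O` is an open chain. C5 carries a methyl group and stands double-bonded to N4, and N4 bears one hydrogen. Beside C5 sits C1, which bears one hydrogen, an amino group and O3. O3 is the inner oxygen of a hydroperoxy group, and the outer oxygen carries a hydrogen. Which bonds does that group touch? You need only look at O3: C1-O3 breaks and C5-O3 forms, and the hydroperoxy group passes from C1 to C5. And what happens to the double bond? C5-N4 drops to a single bond, and N4 takes up C1 through the new bond C1-N4. At the saddle point the reacting atoms C1, O3, C5 and N4 form a ring of four atoms. What do you hold at the end? The product `C[C:5]1([O:3]O)[NH:4][CH:1]1N` has a three-membered ring of C1, N4 and C5. In that ring C5 now bears the methyl group and the hydroperoxy group, C1 bears the amino group and one hydrogen, and N4 bears one hydrogen. The geometries come from B3LYP-D3(BJ)/def2-SVP; the barriers, electronic energies in the gas phase, count from the minimum at the reactant end of the path. From M06-2X/def2-TZVP to ωB97M-V/def2-TZVP this step's barrier goes from 53.2 kcal/mol to 51.1 kcal/mol: by -2.1 kcal/mol. Of its class 74 steps are computed alike: for them that move has a median of -2.6 kcal/mol, and eight of ten lie between -3.7 kcal/mol and -1.8 kcal/mol: this step lies inside that span. The barrier at ωB97M-V/def2-TZVP of a next step computed alike is estimated by its barrier at M06-2X/def2-TZVP with the class's median added, give or take 1.1 kcal/mol: in the class itself that held for eight of ten or more of the steps. With nothing added this step's barriers at M06-2X/def2-TZVP and at ωB97M-V/def2-TZVP lie 2.1 kcal/mol apart; with the median added the sum reads 50.6 kcal/mol and misses by 0.5 kcal/mol: within the allowance. This step belongs to the 74 steps counted.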